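Let us draw the reaction with the pentafluorophenyl group on the board: `O=C1CC[N+:8](=[CH2:7])[N-:9]1.Fc1c(F)c(F)c([C:5]#[CH:6])c(F)c1F>>O=C1CC[N:8]2[CH2:7][CH:6]=[C:5](c3c(F)c(F)c(F)c(F)c3F)[N:9]12`. The other member has `[CH:6]#[C:5]CC(=O)OC` as its alkyne, and both members share the five-membered ring `[CH2:7]=[N+:8]1CCC(=O)[N-:9]1`. In that ring, N8 carries the positive charge and the exocyclic methylene carbon C7, while N9 carries the negative charge and sits next to the carbonyl group. We see two bonds form, C7-C6 and N9-C5. They give the product `O=C1CC[N:8]2[CH2:7][CH:6]=[C:5](c3c(F)c(F)c(F)c(F)c3F)[N:9]12`, where two five-membered rings share both nitrogens. The one change between the members is the group on C5: pentafluorophenyl in one, (methoxycarbonyl)methyl in the other. C5 is an atom that gains a bond, and the varied group sits directly on it.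

From the structures one would expect the (methoxycarbonyl)methyl group to behave like a simple alkyl group on the alkyne. The forecaster reasoned that the pentafluorophenyl ring should conjugate with the triple bond and lower the empty orbital of the alkyne. It reasoned that this should strengthen the interaction with the filled orbital of the other reactant. The forecaster thought that the ring would also take up electron density arriving on the alkyne. The forecaster assumed that interrupted conjugation at C5 would cost less than this gain. The forecaster concluded that the pentafluorophenyl member would have the lower barrier, and it guessed a size for the gap.

What follows is electronic energy at ωB97M-V/def2-TZVP on geometries from B3LYP-D3(BJ)/def2-SVP in the gas phase, with each barrier counted from the separated molecules, wherever nothing else is named. The blind forecast that the pentafluorophenyl member would have the lower barrier does not hold: the barrier in electronic energy above the separated molecules at ωB97M-V/def2-TZVP//B3LYP-D3(BJ)/def2-SVP in the gas phase for the pentafluorophenyl member, 4.8 kcal/mol, is higher than that for the (methoxycarbonyl)methyl member, 3.1 kcal/mol. As for the margin, the blind forecast of 2.5 kcal/mol for the gap by which the pentafluorophenyl member would lie below the other, both barriers taken in electronic energy above the separated molecules at ωB97M-V/def2-TZVP//B3LYP-D3(BJ)/def2-SVP in the gas phase, came out 4.2 kcal/mol too large. In the calculation, the barrier in electronic energy above the separated molecules at ωB97M-V/def2-TZVP//B3LYP-D3(BJ)/def2-SVP in the gas phase of the (methoxycarbonyl)methyl member lies 1.7 kcal/mol below that of the pentafluorophenyl member. Beside this, the barrier in electronic energy above the separated molecules at B3LYP-D3(BJ)/def2-SVP in the gas phase for the pentafluorophenyl member, -1.8 kcal/mol, and that for the (methoxycarbonyl)methyl member, -2.6 kcal/mol, are about the same.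

Now we look at the two saddle points. Bond orders are Wiberg bond orders in the IAO basis, at B3LYP-D3(BJ)/def2-SVP. The varied group stands on C5. The next bond to ask about is N9-C5. N9-C5 at the transition state of the (methoxycarbonyl)methyl member, 2.39 Å, is shorter than that bond at the transition state of the pentafluorophenyl member, 2.56 Å. Turning to its bond order, the share of its change in bond order that N9-C5 has made at the transition state of the pentafluorophenyl member, 14%, is smaller than that at the transition state of the (methoxycarbonyl)methyl member, 20%.

C6 carries a hydrogen in both members, one atom away from the varied group. We turn to C7-C6. The two members are about the same in the C7-C6 distance and the share of its change in bond order that C7-C6 has made, all at the transition state. Inside the pentafluorophenyl member, at the transition state of the pentafluorophenyl member, C7-C6 is further along than N9-C5. Along the path as a whole, the transition state is early in both members. At the end of the step, the reaction energy in electronic energy between the separate, relaxed molecules of the two sides at ωB97M-V/def2-TZVP//B3LYP-D3(BJ)/def2-SVP in the gas phase for the (methoxycarbonyl)methyl member, -62.9 kcal/mol, is lower than that for the pentafluorophenyl member, -59.0 kcal/mol.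

Does the N9-C5 distance at the transition state go along with the barrier here?

In this pair the lower barrier in electronic energy above the separated molecules at ωB97M-V/def2-TZVP//B3LYP-D3(BJ)/def2-SVP in the gas phase goes with the shorter N9-C5 distance at the transition state.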